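I start with the ring of atoms in which the bonds change, and for that I need the step as drawn: `C[N-:2][N+:9]#[C:6]C1CC1.C[N:4]=[CH2:1]>>C[N:2]1[N:9]=[C:6](C2CC2)[N:4](C)[CH2:1]1`. At the saddle point the reacting atoms form a ring of five atoms: N2, N9, C6, N4 and C1. I walk through these atoms on the left-hand side. N2 carries a methyl group and a formal negative charge. N9 is bonded to N2 and carries the formal positive charge. C6 is joined to N9 by a triple bond and carries the cyclopropyl group. In the second molecule, N4 carries a methyl group and is double-bonded to C1, a methylene end. Two bonds must form: C6-N4 and N2-C1. N4-C1 drops to a single bond. C6-N9 is drawn triple on the left and double on the right. The right-hand structure carries no formal charges. The step drawn here, read from left to right, is a 1,3-dipolar cycloaddition of a nitrile imine to an imine.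

Now I fix the geometry. The saddle point and the minima on both sides were optimised at B3LYP-D3(BJ)/def2-SVP. Every other level is a single point on those geometries. Two things are open. What does going to another level do to this barrier? And how high is the barrier at each level? Unless something else is named, barriers are counted from the separated molecules and given in electronic energy, in the gas phase, at B3LYP-D3(BJ)/def2-SVP.

I take ωB97M-V/def2-TZVP next. Set against B3LYP-D3(BJ)/def2-SVP, ωB97M-V/def2-TZVP//B3LYP-D3(BJ)/def2-SVP raises the barrier, counted from the separated molecules, by 3.6 kcal/mol; both barriers are in electronic energy in the gas phase. Now I take ωB97X-D/def2-SVP. Set against B3LYP-D3(BJ)/def2-SVP, ωB97X-D/def2-SVP//B3LYP-D3(BJ)/def2-SVP raises the barrier, counted from the separated molecules, by 2.5 kcal/mol; both barriers are in electronic energy in the gas phase.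

With both shifts written down, I turn to the barriers themselves. Level after level on the same structures (the saddle point and the minima on both sides, from B3LYP-D3(BJ)/def2-SVP), the barrier in electronic energy above the separated molecules in the gas phase reads 1.2 kcal/mol at B3LYP-D3(BJ)/def2-SVP, 4.8 kcal/mol at ωB97M-V/def2-TZVP and 3.7 kcal/mol at ωB97X-D/def2-SVP.

Now the far end of the step. What energy lies between the two sides? The geometry's own level comes with a reaction energy of -62.9 kcal/mol at B3LYP-D3(BJ)/def2-SVP in the gas phase, in electronic energy, between the separate, relaxed molecules of the two sides. Next stands a reaction energy of -67.4 kcal/mol at ωB97M-V/def2-TZVP//B3LYP-D3(BJ)/def2-SVP in the gas phase, in electronic energy, between the separate, relaxed molecules of the two sides. The last of the three is a reaction energy of -72.1 kcal/mol at ωB97X-D/def2-SVP//B3LYP-D3(BJ)/def2-SVP in the gas phase, in electronic energy, between the separate, relaxed molecules of the two sides.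

One question is left. How high is the saddle point when I count from the two molecules held in a complex? From that complex the calculation reaches the saddle point over a barrier of 8.1 kcal/mol at B3LYP-D3(BJ)/def2-SVP in the gas phase, in electronic energy, above the complex of the two partners. Counted from the complex of the two partners the barrier in electronic energy at B3LYP-D3(BJ)/def2-SVP in the gas phase is 6.9 kcal/mol higher than counted from the separated molecules. One caution: in a basis of this size each partner borrows the other's basis functions once the two are close, which lowers the complex and the transition state by a few kcal/mol against the separated molecules (basis-set superposition).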